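Let us put the step on the board and take our time with it: `Cl[C:7]([CH:9]=[CH2:8])=[CH2:6].CC/[CH:2]=[N:1]/C>>CC[C@H:2]1[CH2:8][CH:9]=[C:7](Cl)[CH2:6][N:1]1C`. The forecaster thought that neither molecule would be well activated. As drawn, from left to right, this step is a hetero-Diels-Alder reaction of a diene with a heterodienophile. Partner A is `[CH2:8]=[CH:9][C:7](=[CH2:6])Cl`, which bears C6, C7, C8 and C9, and partner B is `CC/[CH:2]=[N:1]/C`, which bears N1 and C2.

Let us read the drawing slowly. Partner A is a chain of four carbons, running C6, C7, C9, C8, with a double bond at each end of the chain and the chlorine on C7. Partner B has its double bond between C2 and N1, with an ethyl group on C2 and a methyl group on N1. Two new bonds close the six-membered ring of the product: C8-C2 forms and C6-N1 forms. That ring holds C2, C8, C9, C7, C6 and N1. C2-N1 drops to a single bond. C8-C9 drops to a single bond and C7-C6 drops to a single bond, while C9-C7 rises to a double bond. The path we follow is the endo one.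

Now let us walk through the forecaster's reasoning. The forecaster reasoned that the alkyl groups would leave partner B a poor two-atom partner. The forecaster argued that partner B would have no electron-withdrawing group to lower its acceptor orbital. The forecaster judged that the chlorine on C7 should neither strongly raise nor strongly lower the reactivity of partner A. With no catalyst and no protonation at nitrogen, the barrier should stand above that of an all-carbon case with a good acceptor. The forecaster reasoned that C2 should be the electrophilic end of partner B. The forecaster took the terminus C8, being remote from the chlorine, for the more nucleophilic end of partner A, which is probably a mistake, as the chlorine's weak π donation favours C6. The forecaster expected C8-C2 to be considerably more developed at the transition state than C6-N1. The C8-C2 distance should then be the shorter of the two, and the C6-N1 distance should be the longer. With both bonds partly formed, the transition state should lie midway along the path.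

Now we open the calculation. The path runs in one stage. The optimised structure at the saddle point has a C8-C2 distance of 2.23 Å at the transition state. The forecast of 2.15 Å for C8-C2 came out 0.08 Å too short, which counts as a hit. The other new bond comes in with a C6-N1 distance of 2.03 Å. The forecast of 2.40 Å for C6-N1 came out 0.37 Å too long. For scale, the finished ring has a C8-C2 distance of 1.54 Å at the product end of the path and a C6-N1 distance of 1.45 Å.

How far have the bonds come at the saddle point? Charges are IAO charges and bond orders are Wiberg bond orders in the IAO basis, at B3LYP-D3(BJ)/def2-SVP. The two new bonds stand at a C8-C2 bond order of 0.36 at the transition state and a C6-N1 bond order of 0.45. Along the chain of partner A we read a C9-C7 bond order of 1.38, a C8-C9 bond order of 1.47 and a C7-C6 bond order of 1.41. In partner B we read a C2-N1 bond order of 1.50. C8-C2 has made 37% of its change in bond order, and C6-N1 has made 44% of its change in bond order. The forecast that C8-C2 would be the more developed and the shorter of the two does not hold: C6-N1 is both further along and shorter. The two forming bonds have made 41% of their change in bond order on average, with a synchronicity of 0.91 at the transition state. The blind forecast that the transition state would be central holds: this is a central transition state.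

Next we look at the frontier orbitals of the separate molecules. Partner A has the HOMO of partner A at -6.7 eV at B3LYP-D3(BJ)/def2-SVP and the LUMO of partner A at -1.3 eV at B3LYP-D3(BJ)/def2-SVP. Partner B has the HOMO of partner B at -6.7 eV at B3LYP-D3(BJ)/def2-SVP and the LUMO of partner B at 0.0 eV at B3LYP-D3(BJ)/def2-SVP. Across the pair, the gap from the HOMO of partner A to the LUMO of partner B at B3LYP-D3(BJ)/def2-SVP, 6.8 eV, is larger than the gap from the HOMO of partner B to the LUMO of partner A at B3LYP-D3(BJ)/def2-SVP, 5.4 eV.

Then comes the question of what the saddle point costs. Unless something else is named, an energy here is an electronic energy at ωB97M-V/def2-TZVP on geometries from B3LYP-D3(BJ)/def2-SVP in the gas phase and a barrier is counted from the separated molecules. Bending each molecule into shape is the place to begin. The electronic distortion energy of partner A at B3LYP-D3(BJ)/def2-SVP in the gas phase, 25.6 kcal/mol, is larger than that of partner B, 11.2 kcal/mol. The 25.6 kcal/mol of electronic energy to distort partner A, the 11.2 kcal/mol of electronic energy to distort partner B and the electronic interaction energy of -15.5 kcal/mol between them add up to the barrier of 21.3 kcal/mol in electronic energy above the separated molecules at B3LYP-D3(BJ)/def2-SVP in the gas phase. For the whole step the calculation has a reaction energy of -33.7 kcal/mol at ωB97M-V/def2-TZVP//B3LYP-D3(BJ)/def2-SVP in the gas phase, in electronic energy, between the separate, relaxed molecules of the two sides. We come at last to the height of the saddle point, where the calculation has a 27.4 kcal/mol barrier at ωB97M-V/def2-TZVP//B3LYP-D3(BJ)/def2-SVP in the gas phase, in electronic energy, above the separated molecules. The blind forecast of 31.0 kcal/mol for the barrier in electronic energy above the separated molecules at ωB97M-V/def2-TZVP//B3LYP-D3(BJ)/def2-SVP in the gas phase came out 3.6 kcal/mol too high.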